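A: Look at what sits on the reacting atoms in `c1coc([C:4](/[CH:5]=[CH:3]/CCC[CH:1]=[CH2:2])=[CH2:6])c1>>c1coc([C:4]2=[CH:5][C@@H:3]3CCC[C@H:1]3[CH2:2][CH2:6]2)c1`. A furan ring hangs on C4, which stands between C5 and C6. C3 bears a chain of three methylene groups that ends at C1, and C2 is a terminal methylene group on C1.

B: What must change?

A: Two bonds form, C3-C1 and C6-C2. C5-C4 rises to a double bond. C3-C5 drops to a single bond, C4-C6 drops to a single bond, and C1-C2 drops to a single bond. The product has a five-membered ring fused to a six-membered ring. The step drawn here, read from left to right, is an intramolecular Diels-Alder reaction. The transition state on this path is trans.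

B: What would one expect from the structures alone?

A: The forecaster reasoned that the short tether would span the gap with difficulty on a trans path. It reasoned that the furyl group on C4 would do little at the reacting ends. It expected the barrier of an unactivated case, raised a little by the trans approach. The forecaster reasoned that two pi bonds would become two sigma bonds; it expected the fused rings of the product to give a little of that energy back.

B: Then how high is the barrier?

A: What follows is electronic energy at ωB97M-V/def2-TZVP on geometries from B3LYP-D3(BJ)/def2-SVP in the gas phase wherever nothing else is named, with each barrier counted from the reactant at its lowest located minimum. The calculation gives a barrier of 26.0 kcal/mol in electronic energy above the reactant at its lowest located minimum at ωB97M-V/def2-TZVP//B3LYP-D3(BJ)/def2-SVP in the gas phase. On the height: the blind forecast of 26.0 kcal/mol for the barrier in electronic energy above the reactant at its lowest located minimum at ωB97M-V/def2-TZVP//B3LYP-D3(BJ)/def2-SVP in the gas phase was exactly right, which counts as a hit.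

B: From where else can the count begin?

A: The path has a starting point of its own, and from there the climb comes out as a barrier of 23.3 kcal/mol in electronic energy above the minimum at the reactant end of the path at ωB97M-V/def2-TZVP//B3LYP-D3(BJ)/def2-SVP in the gas phase.

B: And the same geometries at other levels?

A: On the geometries optimised at B3LYP-D3(BJ)/def2-SVP, the saddle point's and those of the minima on both sides, the barrier in electronic energy above the reactant at its lowest located minimum in the gas phase comes to 20.4 kcal/mol at B3LYP-D3(BJ)/def2-SVP, 26.3 kcal/mol at B3LYP/6-31G(d), 24.6 kcal/mol at M06-2X/6-311+G(d,p) and 26.0 kcal/mol at ωB97M-V/def2-TZVP.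

B: How do two of those compare with the level of the geometries?

A: In electronic energy in the gas phase, the change from B3LYP-D3(BJ)/def2-SVP to B3LYP/6-31G(d)//B3LYP-D3(BJ)/def2-SVP raises the barrier, counted from the reactant at its lowest located minimum, by 5.9 kcal/mol. In electronic energy in the gas phase, the change from B3LYP-D3(BJ)/def2-SVP to M06-2X/6-311+G(d,p)//B3LYP-D3(BJ)/def2-SVP raises the barrier, counted from the reactant at its lowest located minimum, by 4.2 kcal/mol.

B: Where does the step lead?

A: The path ends with a reaction energy of -41.5 kcal/mol in electronic energy between the minima at the two ends of the path at ωB97M-V/def2-TZVP//B3LYP-D3(BJ)/def2-SVP in the gas phase. The geometries' own level has a reaction energy of -38.9 kcal/mol in electronic energy between the minima at the two ends of the path at B3LYP-D3(BJ)/def2-SVP in the gas phase. The calculation adds a reaction energy of -38.8 kcal/mol in electronic energy between the separate, relaxed molecules of the two sides at ωB97M-V/def2-TZVP//B3LYP-D3(BJ)/def2-SVP in the gas phase. The blind forecast of -40.0 kcal/mol for the reaction energy in electronic energy between the separate, relaxed molecules of the two sides at ωB97M-V/def2-TZVP//B3LYP-D3(BJ)/def2-SVP in the gas phase was 1.2 kcal/mol too low, which counts as a hit.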